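What has to be known at the start is what sits on the reacting atoms of `C[C:5]1(C)[O:8][CH:9]=[C:1]1c1cccc(F)c1>>C[C:5](C)=[C:1](c1cccc(F)c1)[CH:9]=[O:8]`. C5 carries two methyl groups and no hydrogen. C1 carries a phenyl ring with one fluorine on it, and C9 carries a single hydrogen. O8 holds no substituent at all; it is bonded to C5 and to C9. The four ring atoms of the reactant are C5, O8, C9 and C1, and the double bond of that ring joins C9 to C1.

What must change to reach the product? O8-C5 breaks, and that is the one bond drawn as broken. C9-C1 drops to a single bond. O8-C9 rises to a double bond, which gives the aldehyde group on C1. C1-C5 rises to a double bond, which places the two methyl groups at one end of a carbon-carbon double bond. As drawn, from left to right, this step is a four-electron ring opening of a 2H-oxete.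

The drawing stops there, and it holds no energy. Two things are open. How high is the saddle point between the two minima? And how far does that height depend on the level that reports it? The saddle point and the minima on both sides were optimised at B3LYP-D3(BJ)/def2-SVP; every other level named below is a single point on those geometries. The level is B3LYP-D3(BJ)/def2-SVP in the gas phase, the energies are given in electronic energy and a barrier is counted from the reactant at its lowest located minimum, unless something else is named.

For the height, the calculation finds a barrier that comes to 24.3 kcal/mol in electronic energy above the reactant at its lowest located minimum at B3LYP-D3(BJ)/def2-SVP in the gas phase. Is one figure enough to speak of this saddle point? A careful reader asks for the others before saying anything about it. The first single point brings a barrier that comes to 26.8 kcal/mol in electronic energy above the reactant at its lowest located minimum at PBE0-D3(BJ)/def2-TZVP//B3LYP-D3(BJ)/def2-SVP in the gas phase. The one that comes next yields a barrier that comes to 30.5 kcal/mol in electronic energy above the reactant at its lowest located minimum at M06-2X/def2-TZVP//B3LYP-D3(BJ)/def2-SVP in the gas phase. A third single point returns a barrier that comes to 27.7 kcal/mol in electronic energy above the reactant at its lowest located minimum at ωB97X-D/6-311+G(d,p)//B3LYP-D3(BJ)/def2-SVP in the gas phase. The fourth supplies a barrier that comes to 28.0 kcal/mol in electronic energy above the reactant at its lowest located minimum at ωB97M-V/def2-TZVP//B3LYP-D3(BJ)/def2-SVP in the gas phase.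

Now the two ends of the path. What separates product from reactant, level by level? Taken in the same order, the computed values open with a reaction energy that comes to -18.8 kcal/mol in electronic energy between the reactant and the product, each at its lowest located minimum at B3LYP-D3(BJ)/def2-SVP in the gas phase. The first single point carries a reaction energy that comes to -15.0 kcal/mol in electronic energy between the reactant and the product, each at its lowest located minimum at PBE0-D3(BJ)/def2-TZVP//B3LYP-D3(BJ)/def2-SVP in the gas phase. The second brings a reaction energy that comes to -16.2 kcal/mol in electronic energy between the reactant and the product, each at its lowest located minimum at M06-2X/def2-TZVP//B3LYP-D3(BJ)/def2-SVP in the gas phase. The third yields a reaction energy that comes to -17.3 kcal/mol in electronic energy between the reactant and the product, each at its lowest located minimum at ωB97X-D/6-311+G(d,p)//B3LYP-D3(BJ)/def2-SVP in the gas phase. The fourth returns a reaction energy that comes to -16.4 kcal/mol in electronic energy between the reactant and the product, each at its lowest located minimum at ωB97M-V/def2-TZVP//B3LYP-D3(BJ)/def2-SVP in the gas phase.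

Only now can the distance between levels be asked for. How far does each single point stand from the level of the geometry? The question has one answer per level, with its direction stated each time. For the first single point, from B3LYP-D3(BJ)/def2-SVP to PBE0-D3(BJ)/def2-TZVP//B3LYP-D3(BJ)/def2-SVP the barrier, counted from the reactant at its lowest located minimum, rises by 2.5 kcal/mol; both barriers are in electronic energy in the gas phase. For the second, from B3LYP-D3(BJ)/def2-SVP to M06-2X/def2-TZVP//B3LYP-D3(BJ)/def2-SVP the barrier, counted from the reactant at its lowest located minimum, rises by 6.2 kcal/mol; both barriers are in electronic energy in the gas phase. For the third, from B3LYP-D3(BJ)/def2-SVP to ωB97X-D/6-311+G(d,p)//B3LYP-D3(BJ)/def2-SVP the barrier, counted from the reactant at its lowest located minimum, rises by 3.4 kcal/mol; both barriers are in electronic energy in the gas phase. For the fourth, from B3LYP-D3(BJ)/def2-SVP to ωB97M-V/def2-TZVP//B3LYP-D3(BJ)/def2-SVP the barrier, counted from the reactant at its lowest located minimum, rises by 3.7 kcal/mol; both barriers are in electronic energy in the gas phase.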